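`CCC[C:8]#[N+:1][S-:3].c1coc([CH:2]=[CH2:9])n1`

The nitrile carbon C8 carries a propyl chain and is triple-bonded to N1, which in turn holds the terminal sulfur S3; N1 bears the formal positive charge and S3 the formal negative one. In the alkene partner, C2 carries an oxazole ring, attached through the ring carbon between oxygen and nitrogen, while C9 is a bare methylene end. The reaction as drawn is `CCC[C:8]#[N+:1][S-:3].c1coc([CH:2]=[CH2:9])n1>>CCC[C:8]1=[N:1][S:3][CH2:9][C@H:2]1c1ncco1`. Two bonds form, C8-C2 and S3-C9. C8-N1 goes from a triple bond to a double bond as drawn, and C2-C9 drops to a single bond. The product is a five-membered ring with sulfur and nitrogen side by side. The step drawn here, read from left to right, is a 1,3-dipolar cycloaddition of a nitrile sulfide to an alkene.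

How high is the barrier of this step? Which kind of energy does that number use, and from which starting point is it counted? For the whole of this account, unless something else is named, an energy here is an electronic energy at ωB97M-V/def2-TZVP on geometries from B3LYP-D3(BJ)/def2-SVP in the gas phase, and a barrier is counted from the separated molecules. The bare count gives the step a 4.4 kcal/mol barrier in electronic energy above the separated molecules at ωB97M-V/def2-TZVP//B3LYP-D3(BJ)/def2-SVP in the gas phase. The next kind of energy gives the same saddle point a 5.5 kcal/mol barrier in electronic energy with zero-point energy above the separated molecules at ωB97M-V/def2-TZVP//B3LYP-D3(BJ)/def2-SVP in the gas phase. Enthalpy comes out as a 4.9 kcal/mol barrier in enthalpy above the separated molecules at ωB97M-V/def2-TZVP//B3LYP-D3(BJ)/def2-SVP in the gas phase.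

The quantity behind the rate constant of a step is the reversible work per mole that carries the starting state to the transition state at fixed temperature and pressure. For this cycloaddition the calculation arrives at an 18.8 kcal/mol barrier in free energy (harmonic, 1 atm) above the separated molecules at ωB97M-V/def2-TZVP//B3LYP-D3(BJ)/def2-SVP in the gas phase. A second treatment of the low modes leads to a 19.5 kcal/mol barrier in free energy (low modes after Grimme, 1 atm) above the separated molecules at ωB97M-V/def2-TZVP//B3LYP-D3(BJ)/def2-SVP in the gas phase. The change of standard state brings a 16.9 kcal/mol barrier in free energy (harmonic, 1 M) above the separated molecules at ωB97M-V/def2-TZVP//B3LYP-D3(BJ)/def2-SVP in the gas phase, and with both changes the step has a 17.6 kcal/mol barrier in free energy (low modes after Grimme, 1 M) above the separated molecules at ωB97M-V/def2-TZVP//B3LYP-D3(BJ)/def2-SVP in the gas phase.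

From where else can the count begin? Taken from the minimum at the start of the path, the saddle point stands at an 11.6 kcal/mol barrier in electronic energy above the complex of the two partners at ωB97M-V/def2-TZVP//B3LYP-D3(BJ)/def2-SVP in the gas phase. The same zero yields a 14.4 kcal/mol barrier in free energy (harmonic, 1 atm) above the complex of the two partners at ωB97M-V/def2-TZVP//B3LYP-D3(BJ)/def2-SVP in the gas phase. Counted from the complex of the two partners the barrier in electronic energy at B3LYP-D3(BJ)/def2-SVP in the gas phase is 9.7 kcal/mol higher than counted from the separated molecules. Keep basis-set superposition in mind: with a double-zeta basis, partners that sit close use each other's basis functions, so the complex and the saddle point both come out a few kcal/mol too low relative to the separated molecules.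

Where does the step lead? The step has a reaction energy of -29.9 kcal/mol in electronic energy between the minima at the two ends of the path at B3LYP-D3(BJ)/def2-SVP in the gas phase. The step shows a reaction energy of -40.2 kcal/mol in electronic energy between the minima at the two ends of the path at ωB97M-V/def2-TZVP//B3LYP-D3(BJ)/def2-SVP in the gas phase.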